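`C[SiH2:4][CH2:3][C@H:6](c1ccc(Cl)cc1)[F:8]`

Notes to self on this step. Si4 carries a methyl group and two hydrogens, and its fourth bond goes to the methylene carbon C3. C6, next to C3, carries F8, one hydrogen and a para-chlorophenyl ring. The reaction as drawn: `C[SiH2:4][CH2:3][C@H:6](c1ccc(Cl)cc1)[F:8]>>C[SiH2:4][F:8].Clc1ccc([CH:6]=[CH2:3])cc1`. The step drawn here, read from left to right, is a four-centre beta-elimination of a 2-substituted ethylsilane. Read left to right, Si4-F8 forms, Si4-C3 and C6-F8 break, and C3-C6 rises to a double bond.

From the structures alone, the forecaster pictured Si4, C3, C6 and F8 all close in a cyclic arrangement. The forecaster pictured fluorine swinging toward silicon while C6-F8 stretched. The forecaster reasoned that the silyl group on C3 and the ring on C6 would both stabilize positive charge building up at C6. It judged that the chlorine on the ring would weaken that help only slightly. It reasoned that silicon would take up fluorine while still bound to carbon. So C6-F8 should open first, and Si4-C3 should give way once the fluorine was nearly transferred. The forecaster pictured a path in two stages: an ionization-like first stage, then a collapse that would complete the silicon-carbon cleavage and the silicon-fluorine bond. The transition state was expected to sit central on the way. The forecaster argued that the poor leaving ability of fluoride would push the barrier up, while it reasoned that benzylic and silicon stabilization would pull the barrier down.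

Before any numbers: the level is B3LYP-D3(BJ)/def2-SVP in the gas phase, the energies are given in electronic energy and a barrier is counted from the minimum at the reactant end of the path, unless something else is named. By bond order is meant the Wiberg bond order in the IAO basis.

On the computed path the bonds to watch are Si4-F8, Si4-C3 and C6-F8. 26% into the stretch of the path in which the bonds change, the electronic energy at B3LYP-D3(BJ)/def2-SVP in the gas phase stands at 17.2 kcal/mol above the minimum at the reactant end of the path; Si4-F8 is 2.16 Å long (bond order 0.13), Si4-C3 is 1.94 Å long (0.81), C6-F8 is 1.54 Å long (0.70).

Where does the transition state lie? The transition state comes at 52% of the stretch of the path in which the bonds change. The blind forecast that the transition state would be central holds: early or late is judged here by the bond orders: on average the three forming and breaking bonds have come 50% of their way at the transition state (early under 40%, late over 60%), which makes it central; the place on the way, in per cent of the stretch, is a second measure.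

How high is the top of the path? The calculation gives a barrier of 29.9 kcal/mol in electronic energy above the minimum at the reactant end of the path at ωB97M-V/def2-TZVP//B3LYP-D3(BJ)/def2-SVP in the gas phase. Beside it stands a barrier of 31.3 kcal/mol in electronic energy above the minimum at the reactant end of the path at B3LYP-D3(BJ)/def2-SVP in the gas phase. The blind forecast of 31.0 kcal/mol for the barrier in electronic energy above the minimum at the reactant end of the path at B3LYP-D3(BJ)/def2-SVP in the gas phase was 0.3 kcal/mol too low, which counts as a hit.

Do C6-F8 and Si4-C3 change together or one after the other? The blind forecast that C6-F8 would change before Si4-C3 along the path holds: along the path Si4-C3 lags behind C6-F8. C6-F8 has made half of its change by 44% of the stretch of the path in which the bonds change, and Si4-C3 has made half of its change by 61% of that stretch. As for the overall shape, the blind forecast that the path would run in two stages does not hold: along the path the bonds change in one stage.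

Then Si4-F8 and Si4-C3 once more. 100% into the stretch of the path in which the bonds change, the electronic energy at B3LYP-D3(BJ)/def2-SVP in the gas phase stands at 4.3 kcal/mol above the minimum at the reactant end of the path; Si4-F8 is 1.66 Å long (bond order 0.66), Si4-C3 is 2.69 Å long (0.09), C6-F8 is 2.40 Å long (0.02). From the point at 100% of that stretch the energy has 22.8 kcal/mol yet to fall to the minimum at the product end of the path. The step has a reaction energy that comes to -18.5 kcal/mol in electronic energy between the minima at the two ends of the path at B3LYP-D3(BJ)/def2-SVP in the gas phase.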